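The two molecules are an imine of acetaldehyde, with a hydrogen on its nitrogen, and acetamide: `[H]/[N:3]=[CH:9]\C.C[C:8](N)=[O:6]>>C[C:8]1(N)[O:6][NH:3][CH:9]1C`. The carbon-nitrogen double bond of the imine and the carbonyl group of the amide close a four-membered ring that holds one oxygen and one nitrogen side by side. C8-C9 forms and O6-N3 forms; C9-N3 drops to a single bond and C8-O6 drops to a single bond. In the calculation, at the reactant end of the path the two partners lie side by side in one complex.

In the order reactant end of the path, transition state, product end, the bonds that change have these Wiberg orders (IAO basis, at B3LYP-D3(BJ)/def2-SVP): C8-C9 0.00, 0.53, 0.94; O6-N3 0.02, 0.49, 0.97; C9-N3 1.99, 1.26, 0.98; C8-O6 1.67, 1.13, 0.87.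

C8-C9 joins the carbonyl carbon of the amide, which keeps its methyl and amino groups, to the imine carbon, which keeps its methyl group and its hydrogen. In the mode that belongs to the single imaginary frequency of 1039i cm-1 at the transition state, C8-C9 has the largest share of the stretching of the two forming bonds: 69%.

Atom by atom, the IAO charge, at B3LYP-D3(BJ)/def2-SVP, in e at the reactant end of the path, the transition state, the product end: C9 0.06, -0.09, -0.01; N3 -0.44, -0.26, -0.24; O6 -0.50, -0.54, -0.38; C8 0.45, 0.42, 0.32.

C9 is the imine carbon, with a methyl group, a hydrogen and N3 as its neighbours in the drawing; on the way to the transition state C9 has become more negative by 0.15 e: the largest such shift among the labelled atoms. N3 is the imine nitrogen, which carries one hydrogen throughout and meets the carbonyl oxygen O6 in the ring; the largest shift toward positive charge among the labelled atoms on the way to the transition state is N3's: 0.18 e. Between the imine and the amide as whole molecules, neither partner's net charge reaches 0.05 e at the transition state.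

Reactant end of the path, transition state, product end: in that order, the sum of the Wiberg orders of the changing bonds that end at one atom: C9 (C8-C9 and C9-N3): 1.99, 1.79, 1.92, the transition state's the lowest of the three; N3 (O6-N3 and C9-N3): 2.01, 1.75, 1.95, the transition state's the lowest of the three.

For the ring of four reacting atoms C8, C9, N3 and O6 at the transition state, the computation yields a barrier in electronic energy above the separated molecules at ωB97M-V/def2-TZVP//B3LYP-D3(BJ)/def2-SVP in the gas phase that comes to 87.4 kcal/mol.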